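`CC(C)(C)/[C:2](=[CH:5]/[CH:4]=[N:8]/C)[O:6][C:9](C)=O`

C2 carries a tert-butyl group and O6 an acetyl group in the step drawn as `CC(C)(C)/[C:2](=[CH:5]/[CH:4]=[N:8]/C)[O:6][C:9](C)=O>>CC(C)(C)[C:2](/[CH:5]=[CH:4]\[N:8](C)[C:9](C)=O)=[O:6]`. As drawn, from left to right, this step is a 1,5-shift of an acyl group from oxygen to nitrogen. The reactant is an enol ester joined to an imine. Its chain runs from C2 through C5 and C4 to N8: a carbon-carbon double bond between C2 and C5, a single bond between C5 and C4, and a carbon-nitrogen double bond between C4 and N8. Beyond the chain, C2 bears the tert-butyl group and O6, and C5 and C4 bear one hydrogen each. N8 bears a methyl group and has no bond to C9 in the reactant. C9 is the carbonyl carbon of the acetyl group: it bears a methyl group, a carbonyl oxygen that carries no label, and O6. Reactant and product are isomers, and one molecule goes over into one molecule. C9 changes its partner in this step. The N8-C9 bond forms and the O6-C9 bond breaks. Along the chain, C4-C5 rises to a double bond, N8-C4 drops to a single bond, C5-C2 drops to a single bond, and C2-O6 rises to a double bond. The product is an amide at one end and a ketone at the other: N8 now bears the methyl group, C4 and the acetyl group, and C2 bears the tert-butyl group, C5 and O6 as its carbonyl oxygen. Gas phase, electronic energies, barriers from the reactant at its lowest located minimum; the geometries come from B3LYP-D3(BJ)/def2-SVP. This step's barrier reads 8.0 kcal/mol at B3LYP/def2-SVP and 7.4 kcal/mol at B3LYP-D3(BJ)/def2-SVP, a move by -0.6 kcal/mol. Eight of ten of the 64 steps of its class computed alike show a move between -4.8 kcal/mol and -0.6 kcal/mol, with a median of -1.8 kcal/mol: this step lies at the upper edge of that span. A next step of this class computed alike: its barrier at B3LYP/def2-SVP plus the class's median, give or take 3.0 kcal/mol, is what to expect at B3LYP-D3(BJ)/def2-SVP: it held in eight of ten or more of these steps. On this step itself 8.0 kcal/mol with the median added gives 6.2 kcal/mol, 1.2 kcal/mol from the 7.4 kcal/mol at B3LYP-D3(BJ)/def2-SVP: within that allowance.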